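Student: Here is the reaction, `COc1cccc([C:8]#[N+:1][CH-:5][C:6](C)=[CH2:3])c1>>COc1cccc([C:8]2=[N:1][CH:5]=[C:6](C)[CH2:3]2)c1`. How does it run, and how high is the barrier?

Tutor: Let us begin with the bonds. One new bond has to be made, C8-C3, and no bond is lost outright in the drawing. Other bonds are redrawn as well. C8-N1 is a triple bond in the reactant and a double bond in the product. C5-C6 rises to a double bond. C6-C3 drops to a single bond.

Now read the chain in the reactant, starting from the benzene ring: C8, N1, C5, C6, C3. C8 is bonded to the ring and to N1. C3 is a methylene end, bonded to C6 alone among the heavy atoms. C6 carries the methyl group, and C5 bears one hydrogen in both structures. N1 has a formal plus charge and C5 a formal minus charge, and neither charge remains in the product. C8 and C3 are the two ends of the chain, so joining them closes a ring. The product `COc1cccc(C2=NC=C(C)C2)c1` holds a five-membered ring of four carbons and one nitrogen. The methoxy group and the benzene ring keep their bonds as drawn.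

As drawn, from left to right, this step is a 1,5-electrocyclisation of a C-vinyl nitrile ylide. Along the path the bonds change in one stage.

With the structures read, we can follow the path. For the energies, the level is B3LYP-D3(BJ)/def2-SVP in the gas phase and the energies are given in electronic energy, unless something else is named; a barrier is counted from the minimum at the reactant end of the path. For the bonds, bond orders are Wiberg bond orders in the IAO basis and charges are IAO charges.

Take C8 and C3, the two atoms of the new bond, and look at the distance between them. 25% into the stretch of the path in which the bonds change, the electronic energy at B3LYP-D3(BJ)/def2-SVP in the gas phase stands at 11.1 kcal/mol above the minimum at the reactant end of the path; C8-C3 is 2.52 Å long (bond order 0.25).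

Where does the transition state lie? The transition state comes at 31% of the stretch of the path in which the bonds change.

How far has the bond change come there? Judged by how far the bond change has come at the transition state, 25% (under 40% early, over 60% late), the transition state is early; the per cent of the stretch says where it lies on the way, which is another measure.

How high is the transition state? The climb comes out as an 11.3 kcal/mol barrier in electronic energy above the minimum at the reactant end of the path at B3LYP-D3(BJ)/def2-SVP in the gas phase. Beside it stands a 9.6 kcal/mol barrier in electronic energy above the minimum at the reactant end of the path at ωB97M-V/def2-TZVP//B3LYP-D3(BJ)/def2-SVP in the gas phase.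

Where does C8-C3 reach the midpoint of its change? C8-C3 reaches half of its change at 51% of the stretch of the path in which the bonds change.

Then look once more at C8 and C3. 75% into the stretch of the path in which the bonds change, the electronic energy at B3LYP-D3(BJ)/def2-SVP in the gas phase stands at 8.2 kcal/mol below the minimum at the reactant end of the path; C8-C3 is 1.93 Å long (bond order 0.81).

At 75% of that stretch the path is not yet at its end: the energy there lies 36.1 kcal/mol above the minimum at the product end of the path. The calculation finds a reaction energy in electronic energy between the minima at the two ends of the path at B3LYP-D3(BJ)/def2-SVP in the gas phase that comes to -44.3 kcal/mol. With the geometries unchanged, a better level, ωB97M-V/def2-TZVP, gives this step a reaction energy of -51.6 kcal/mol.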